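One bond has to be made and one broken in `C[C:7]([CH3:10])=[CH:9][N-:3][N+:1]#[C:2]c1cccnc1>>C[C:7](=[CH2:10])/[CH:9]=[N:3]\[N:1]=[CH:2]\c1cccnc1`: H10-C2 forms and H10-C10 breaks. As drawn, from left to right, this step is a [1,6] shift of hydrogen from a methyl group, cis to the dipole on the far carbon of the vinyl group, to the nitrile carbon of an N-vinyl nitrile imine, giving an azine. This shift is one of two rival steps of this nitrile imine, and this calculation does not show it to beat the other, ring closure to a 4H-pyrazole. In the reactant, C2 carries no hydrogen: it is bonded to N1 and to a pyridine ring, through a ring carbon separated from the ring nitrogen by one ring atom. N1 bears the formal positive charge and N3 the formal negative charge, and N3 is bonded to C9, which carries one hydrogen. C7 stands at the other end of the double bond from C9 and bears two methyl groups, one of them C10 with its three hydrogens, H10 among them. H10 passes from C10 to C2. C10 ends as a terminal methylene carbon, and C2 as a carbon with one hydrogen. The remaining bonds change as drawn: C10-C7 rises to a double bond, C9-N3 rises to a double bond, and C7-C9 drops to a single bond. N1-C2, drawn triple in the reactant, is drawn double in the product. The product carries no formal charges. The zero of every barrier is the reactant at its lowest located minimum; every structure stays as optimised in the gas phase; a solvent model changes the energy alone; the barriers told here are electronic energies, all at B3LYP-D3(BJ)/def2-SVP. For this step a barrier of 25.2 kcal/mol in the gas phase stands beside one of 24.7 kcal/mol in a conductor-like polarizable continuum model of toluene, and the shift is -0.5 kcal/mol. With 99 steps of this class counted, the median shift of the barrier is -0.3 kcal/mol; eight of ten lie between -0.5 kcal/mol and -0.1 kcal/mol; this step belongs to those counted and lies at the lower edge of that span. Turning to a further step of this class, the barrier in the gas phase less 0.3 kcal/mol serves as the estimate of the one in the conductor-like model of toluene; the margin on that is 0.2 kcal/mol (so far does the span reach from its median); the margin tells how well the one medium's barrier can stand in for the other's, nothing on the continuum model's accuracy; with 0.2 kcal/mol of margin on 0.3 kcal/mol, eight cases of ten share the sign of the shift, while its size runs from -0.5 kcal/mol to -0.1 kcal/mol: which way is settled, how far is not. Carried out on this step, the rule gives 25.2 kcal/mol less 0.3 kcal/mol, that is 24.9 kcal/mol; the barrier computed in the conductor-like model of toluene is 24.7 kcal/mol, so that 0.2 kcal/mol lies between the two, inside the margin; had nothing been taken off, 0.5 kcal/mol would lie between the two.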